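`c1coc([C:6](=[O:5])[SiH3:2])n1>>c1coc([C:6][O:5][SiH3:2])n1`

`COC[C:6](=[O:5])[SiH3:2]>>COC[C:6][O:5][SiH3:2]`

One class holds both reactions shown: taken from left to right as drawn, either one is a 1,2-shift of silicon from carbon to oxygen in an acylsilane.

The single change between the two structures is the group on C6: the oxazol-2-yl member carries an oxazole ring there, joined through the ring carbon that stands between the ring oxygen and the ring nitrogen, and the methoxymethyl member carries a methylene carbon bearing a methoxy group. On the left-hand side of each reaction stands the acylsilane, in which C6 is double-bonded to O5 and singly bonded to Si2 and to the group. On the right-hand side, C6 is bonded to O5 and to the group alone, and O5 is bonded to Si2. In both reactions the Si2-O5 bond forms, the Si2-C6 bond breaks and C6-O5 drops to a single bond. On each side the group sits directly on C6, an atom whose bonds change.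

What is compared throughout is the reaction energy at B3LYP-D3(BJ)/def2-SVP in the gas phase; a difference of 1.0 kcal/mol or less is too close to call; above that, the lower reaction energy is the more negative or less positive one; either member's reaction energy is a difference between the reactant and the product, each at its lowest located minimum: right-hand side less left-hand side; the structures of reactants and products were optimised once, at B3LYP-D3(BJ)/def2-SVP, and their harmonic frequencies come from that level too; a molecule's zero-point-corrected energy takes in, beside the electronic energy, the energy that its harmonic vibrations keep at absolute zero.

The oxazol-2-yl member's reaction energy in electronic energy amounts to 34.6 kcal/mol, the methoxymethyl member's to 35.6 kcal/mol; with a difference of 1.0 kcal/mol no lower member is named.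

In the zero-point-corrected energy the oxazol-2-yl member shows a reaction energy of 34.2 kcal/mol, the methoxymethyl member one of 35.4 kcal/mol; the oxazol-2-yl member's reaction energy is the lower of the two, by 1.2 kcal/mol.

The methoxymethyl member's reaction energy less the oxazol-2-yl member's equals the energy of an exchange on paper, in which the methoxymethyl member's reaction runs forwards and the oxazol-2-yl member's backwards.

The step from electronic energy to the zero-point-corrected energy changes the reaction energy of the oxazol-2-yl member by -0.4 kcal/mol and that of the methoxymethyl member by -0.2 kcal/mol; the difference between the two changes by 0.2 kcal/mol, from +1.0 kcal/mol to +1.2 kcal/mol.

In this class, where 98 pairs of 80 reactions are counted, a pair's difference changes by a median of 0.1 kcal/mol, against 0.7 kcal/mol for a reaction energy alone, both as sizes; in eight pairs out of ten the change is 0.2 kcal/mol or less; 47 pairs can be ranked in electronic energy, and in the zero-point-corrected energy the ranking is unchanged in 44, reversed in none and lost, as too close, in 3; this pair was itself counted.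

On a further pair from this class, the difference in the zero-point-corrected energy can be put equal to the one in electronic energy, a rule that is off by 0.2 kcal/mol or less eight times out of ten; the lower member stays the lower in 44 of 47 pairs that can be ranked; the 0.1 kcal/mol of a difference compares with 0.7 kcal/mol for a reaction energy on its own: at least double; the accuracy of the harmonic treatment is not what these counts test.

In this pair the difference changes by 0.2 kcal/mol, within the rule's 0.2 kcal/mol; no ranking can be given in electronic energy; in the zero-point-corrected energy the oxazol-2-yl member is the lower.

How often such an estimate holds was counted on some computed cases of the class; for further cases it may hold less often.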